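Both paths start from the same two bottles: the aryl azide `O=[N+]([O-])c1ccc([N:3]=[N+:8]=[N-:5])cc1` and the methoxy alkene `CO/[CH:9]=[CH:2]/C`. Read the azide along its chain: N3 carries the ring bearing the nitro group, N8 stands in the middle, and N5 is the bare terminal nitrogen. On the alkene, C9 carries the methoxy group and C2 carries the methyl group. Either way, the two outer nitrogens of the azide each bond to one alkene carbon, and a ring of five atoms closes, holding N3, N8, N5, C2 and C9. Either way, C2-C9 drops to a single bond, and N3-N8 drops to a single bond.

What differs is which end of the azide meets which end of the alkene. One pairing is drawn as `O=[N+]([O-])c1ccc([N:3]=[N+:8]=[N-:5])cc1.CO/[CH:9]=[CH:2]/C>>CO[C@@H:9]1[N:5]=[N:8][N:3](c2ccc([N+](=O)[O-])cc2)[C@H:2]1C`. There N3-C2 forms and N5-C9 forms, and the methoxy-bearing carbon lands on the terminal nitrogen. The other pairing is drawn as `O=[N+]([O-])c1ccc([N:3]=[N+:8]=[N-:5])cc1.CO/[CH:9]=[CH:2]/C>>CO[C@H:9]1[N:3](c2ccc([N+](=O)[O-])cc2)[N:8]=[N:5][C@@H:2]1C`. There N3-C9 forms and N5-C2 forms, and the methoxy-bearing carbon lands on the substituted nitrogen. The atoms and the ring size are the same; the two ring products differ in where the methoxy and methyl groups stand.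

Three questions are open. How long are the new bonds when each pairing reaches its transition state, and how far have they come? How high is each barrier? And what separates the two transition states?

By bond order is meant the Wiberg bond order in the IAO basis, at B3LYP-D3(BJ)/def2-SVP. Start with the methoxy-bearing carbon at terminal nitrogen path. The optimised structure has 2.18 Å for N3-C2 and 2.17 Å for N5-C9 at the transition state of the methoxy-bearing carbon at terminal nitrogen path. Here the two forming bonds have made 34% of their change in bond order on average.

Now the methoxy-bearing carbon at substituted nitrogen path. In the calculation this pairing has 2.34 Å for N3-C9 and 2.04 Å for N5-C2 at the transition state of the methoxy-bearing carbon at substituted nitrogen path. In this structure the two forming bonds have made 32% of their change in bond order on average.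

Those are the geometries; anyone planning a reaction wants the heights next. A word on the energies comes in here: unless something else is named, an energy here is an electronic energy at ωB97M-V/def2-TZVP on geometries from B3LYP-D3(BJ)/def2-SVP in the gas phase and a barrier is counted from the separated molecules. Both paths share the azide and the alkene as their starting point. From the methoxy-bearing carbon at terminal nitrogen path to the methoxy-bearing carbon at substituted nitrogen path the barrier in electronic energy above the separated molecules at ωB97M-V/def2-TZVP//B3LYP-D3(BJ)/def2-SVP in the gas phase goes down by 4.1 kcal/mol, from 21.7 kcal/mol to 17.6 kcal/mol. On those numbers, the methoxy-bearing carbon at substituted nitrogen path is favoured over the methoxy-bearing carbon at terminal nitrogen path, of the paths computed.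

What about the ring products themselves? The reaction energy in electronic energy between the separate, relaxed molecules of the two sides at ωB97M-V/def2-TZVP//B3LYP-D3(BJ)/def2-SVP in the gas phase on the methoxy-bearing carbon at terminal nitrogen path, -32.3 kcal/mol, is higher than that on the methoxy-bearing carbon at substituted nitrogen path, -35.1 kcal/mol.

Now the two transition states side by side. How far along is each one overall? The transition state is early in both paths, and the mean share of their change in bond order that the two forming bonds have made at the transition state of the methoxy-bearing carbon at terminal nitrogen path, 34%, and that at the transition state of the methoxy-bearing carbon at substituted nitrogen path, 32%, are about the same. And how evenly do the two new bonds grow on each path? The synchronicity at the transition state of the methoxy-bearing carbon at terminal nitrogen path, 0.94, is larger than that at the transition state of the methoxy-bearing carbon at substituted nitrogen path, 0.69.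

Within the pairing that puts the methoxy-bearing carbon on the substituted nitrogen, which new bond has got there sooner? N5-C2 is further along than N3-C9 at the transition state of the methoxy-bearing carbon at substituted nitrogen path. On the other pairing, N3-C2 at the transition state of the methoxy-bearing carbon at terminal nitrogen path, 2.18 Å, and N5-C9, 2.17 Å, are about the same.

A second pair of barriers closes the comparison: the barrier in electronic energy above the separated molecules at B3LYP-D3(BJ)/def2-SVP in the gas phase on the methoxy-bearing carbon at terminal nitrogen path, 14.4 kcal/mol, is higher than that on the methoxy-bearing carbon at substituted nitrogen path, 10.4 kcal/mol.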